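The forecaster had the drawing in front of it, the list of bonds that change and the method to be used, and it had no number from the calculation. The drawing is `O=[N+]([O-])c1cccc([C:8]#[N+:9][S-:6])c1.C[C:4]#[C:3]Br>>C[c:4]1[s:6][n:9][c:8](-c2cccc([N+](=O)[O-])c2)[c:3]1Br`. The step drawn here, read from left to right, is a 1,3-dipolar cycloaddition of a nitrile sulfide to an alkyne. Partner A is `O=[N+]([O-])c1cccc([C:8]#[N+:9][S-:6])c1`, which bears S6, C8 and N9, and partner B is `C[C:4]#[C:3]Br`, which bears C3 and C4.

Read it the way you would read any scheme. In partner A the chain runs from C8 through N9 to S6, and C8 carries a benzene ring with a nitro group on it. Partner B is a short alkyne: C3 carries the bromine and C4 carries the methyl group. The new bonds are marked plainly: C8-C3 forms and S6-C4 forms. The bromine stays on C3, the methyl group stays on C4 and the aryl ring stays on C8. Nothing is lost from either molecule, and the product is drawn as a five-membered ring of sulfur, nitrogen and three carbons.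

From those structures the forecaster reasoned that a nitrile sulfide was an unstable dipole of high energy, and it expected addition to an alkyne to be easy. The forecaster argued that an aromatic product ring should make the step strongly exothermic. A step of that kind should pass through an early transition state with long forming bonds. The forecaster thought sulfur-carbon bonds long by nature, and it expected the S6-C4 contact to stand far out at the transition state. The forecaster pictured the C8-C3 contact as the tighter of the two. It guessed one length for each forming bond and one barrier above the complex of the two partners.

Three questions now stand open for anyone reading the scheme: how long the two new contacts are at the top of the pass, how high that pass is, and where along the path it lies. Take the contacts in turn.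

For the carbon-carbon bond the path ends with a C8-C3 distance of 1.44 Å at the product end of the path and passes through a C8-C3 distance of 2.38 Å at the transition state. The forecast of 2.25 Å for C8-C3 came out 0.13 Å too short, which counts as a hit. The sulfur-carbon bond settles at an S6-C4 distance of 1.73 Å at the product end of the path and stands at an S6-C4 distance of 2.74 Å at the transition state. The forecast of 2.65 Å for S6-C4 came out 0.09 Å too short, which counts as a hit.

Next comes the height of the pass. What follows is electronic energy at ωB97M-V/def2-TZVP on geometries from B3LYP-D3(BJ)/def2-SVP in the gas phase wherever nothing else is named, with each barrier counted from the complex of the two partners. With the saddle point and the minima on both sides kept as optimised at B3LYP-D3(BJ)/def2-SVP, the barrier in electronic energy above the complex of the two partners in the gas phase comes to 17.0 kcal/mol at B3LYP-D3(BJ)/def2-SVP, 20.6 kcal/mol at M06-2X/def2-TZVP, 16.8 kcal/mol at PBE0-D3(BJ)/def2-TZVP, 20.4 kcal/mol at ωB97X-D/def2-SVP and 18.8 kcal/mol at ωB97M-V/def2-TZVP. The blind forecast of 13.0 kcal/mol for the barrier in electronic energy above the complex of the two partners at ωB97M-V/def2-TZVP//B3LYP-D3(BJ)/def2-SVP in the gas phase came out 5.8 kcal/mol too low.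

For the surroundings, going from the gas phase to the SMD (solvation model based on density) continuum model of toluene at B3LYP-D3(BJ)/def2-SVP, in electronic energy, raises the barrier, counted from the separated molecules, by 2.4 kcal/mol. In the same way, going from the gas phase to the SMD (solvation model based on density) continuum model of acetonitrile at B3LYP-D3(BJ)/def2-SVP, in electronic energy, raises the barrier, counted from the separated molecules, by 3.2 kcal/mol. Back in the gas phase, the whole step comes out with a reaction energy of -85.0 kcal/mol in electronic energy between the minima at the two ends of the path at ωB97M-V/def2-TZVP//B3LYP-D3(BJ)/def2-SVP in the gas phase.

Each partner has to be pulled out of its resting geometry to reach the top, and the bill can be split between them. The electronic distortion energy of partner A at B3LYP-D3(BJ)/def2-SVP in the gas phase, 11.8 kcal/mol, and that of partner B, 12.8 kcal/mol, are about the same. Against that bill stands an electronic interaction energy of -16.1 kcal/mol between the two distorted partners at the transition state at B3LYP-D3(BJ)/def2-SVP in the gas phase.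

Before the partners meet, each has its own frontier levels. Partner A has the HOMO of partner A at -6.2 eV at B3LYP-D3(BJ)/def2-SVP and the LUMO of partner A at -3.0 eV at B3LYP-D3(BJ)/def2-SVP. Partner B has the HOMO of partner B at -6.9 eV at B3LYP-D3(BJ)/def2-SVP and the LUMO of partner B at 0.3 eV at B3LYP-D3(BJ)/def2-SVP. The gap from the HOMO of partner A to the LUMO of partner B at B3LYP-D3(BJ)/def2-SVP, 6.5 eV, is larger than the gap from the HOMO of partner B to the LUMO of partner A at B3LYP-D3(BJ)/def2-SVP, 3.9 eV. The bond orders are of Wiberg's kind, in the IAO basis and the charges are IAO charges, at B3LYP-D3(BJ)/def2-SVP. Next, the charge carried by each partner. Partner A has given up 0.07 e of charge at the transition state, and partner B has taken up 0.07 e of charge at the transition state.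

That leaves the bonding at the top of the pass. The path runs in one stage. The two new contacts carry a bond order of 0.20 for C8-C3 at the transition state and a bond order of 0.21 for S6-C4. The two triple bonds of the drawing carry a bond order of 2.19 for C8-N9 and a bond order of 2.53 for C3-C4. Set against the whole change, C8-C3 stands at 17% of its change in bond order, and S6-C4 stands at 18% of its change in bond order. The two forming bonds have made 18% of their change in bond order on average. On where the saddle point lies along the path, the blind forecast that the transition state would be early holds: the saddle point is early.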